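The forecaster thought first of the ketene carbon and of what might attack it. The drawing behind that thought is `Cl[C:1]([CH:2]=[C:7]=[O:3])=[O:8].C[C:4](C(F)(F)F)=[O:6]>>C[C@:4]1(C(F)(F)F)[O:8][C:1](Cl)=[CH:2][C:7](=[O:3])[O:6]1`. As drawn, from left to right, this step is a [4+2] cycloaddition of an alpha-oxoketene with a carbonyl compound to a 1,3-dioxin-4-one. Partner A is `[O:3]=[C:7]=[CH:2][C:1](=[O:8])Cl`, which bears C1, C2, O3, C7 and O8, and partner B is `C[C:4](=[O:6])C(F)(F)F`, which bears C4 and O6.

What can be read off before anything is computed? In partner A, C7 is double-bonded to O3 and to C2, and C2 is joined to C1, which carries the chlorine and the carbonyl oxygen O8. In partner B, C4 carries a methyl group and a trifluoromethyl group and is double-bonded to O6. Two bonds form, O8-C4 and C7-O6. C1-C2 rises to a double bond, and O8-C1, C2-C7 and C4-O6 each drop to a single bond. The product holds a six-membered ring. That much is drawing. What remains to be known is how long the two new bonds are at the saddle point, how high that saddle point stands, and how far the bonds have come when the path crosses it.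

The forecaster reasoned that C7 was strongly electrophilic and that O6 was the natural nucleophile of partner B. It expected C7-O6 to be the more advanced of the two new bonds at the transition state. The forecaster argued that the trifluoromethyl group would make C4 markedly electrophilic. It expected O8-C4 to stay long all the same because O8 should be a poor donor. For the barrier, the forecaster judged the ketene a very reactive heterodiene. It reasoned that the chlorine would deactivate O8 and that the two partners would have to organise into a constrained arrangement. The forecaster pictured a central transition state, with one bond advanced and the other incomplete.

Each of these points needs a number. What length does C7-O6 have on the path? The calculation has C7-O6 at 1.39 Å at the product end of the path and C7-O6 at 1.87 Å at the transition state. The forecast of 1.85 Å for C7-O6 came out 0.02 Å too short, which counts as a hit. And what of O8-C4? The optimised structures have O8-C4 at 1.44 Å at the product end of the path and O8-C4 at 2.06 Å at the transition state. The forecast of 2.20 Å for O8-C4 came out 0.14 Å too long, which counts as a hit.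

Is there one climb on this path, or several? The path runs in one stage. How high is it? Unless something else is named, an energy here is an electronic energy at ωB97M-V/def2-TZVP on geometries from B3LYP-D3(BJ)/def2-SVP in the gas phase, and a barrier is counted from the complex of the two partners. The computed answer is a barrier in electronic energy above the complex of the two partners at ωB97M-V/def2-TZVP//B3LYP-D3(BJ)/def2-SVP in the gas phase that comes to 13.1 kcal/mol. The blind forecast of 16.0 kcal/mol for the barrier in electronic energy above the complex of the two partners at ωB97M-V/def2-TZVP//B3LYP-D3(BJ)/def2-SVP in the gas phase came out 2.9 kcal/mol too high. And where does the step end in energy? The path closes with a -13.6 kcal/mol reaction energy in electronic energy between the minima at the two ends of the path at ωB97M-V/def2-TZVP//B3LYP-D3(BJ)/def2-SVP in the gas phase.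

The frontier orbitals are the next thing to check. Partner A holds the LUMO of partner A at -2.4 eV at B3LYP-D3(BJ)/def2-SVP, and partner B holds the HOMO of partner B at -7.9 eV at B3LYP-D3(BJ)/def2-SVP. Which pairing across the two partners has the narrower gap? The gap from the HOMO of partner B to the LUMO of partner A at B3LYP-D3(BJ)/def2-SVP, 5.5 eV, is smaller than the gap from the HOMO of partner A to the LUMO of partner B at B3LYP-D3(BJ)/def2-SVP, 6.3 eV.

How far have the bonds come at the saddle point? By bond order is meant the Wiberg bond order in the IAO basis, by charge the IAO charge, at B3LYP-D3(BJ)/def2-SVP. For the new bonds, the bond order of O8-C4 at the transition state, 0.23, is smaller than that of C7-O6, 0.36. Around the ring stand C1-C2 with a bond order of 1.28 at the transition state, O8-C1 with a bond order of 1.60 and C2-C7 with a bond order of 1.37. The two remaining bonds on the list are C4-O6 with a bond order of 1.58 and O3-C7 with a bond order of 2.02. O8-C4 has covered 25% of the way to its product bond order, and C7-O6 has covered 37% of the way to its product bond order. The two forming bonds have made 31% of their change in bond order on average. The blind forecast that the transition state would be central does not hold: this is an early transition state.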